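You have two cages on the board, so look at what sits on the reacting atoms. Take the isopropoxy member, `CC(C)O[C@@H]1C[C@H:5]2[N:4]=[N:3][C@:1]1(C)[N:6]=[N:9]2`, and the hydrogen member, `C[C@@:1]12CC[C@@H:5]([N:4]=[N:3]1)[N:9]=[N:6]2`. In both, C1 carries a methyl group and C5 carries a hydrogen, and the two bridgeheads are spanned by the N3-N4 bridge and the N6-N9 bridge.

What must happen? Read it off the drawn step: `CC(C)O[C@@H]1C[C@H:5]2[N:4]=[N:3][C@:1]1(C)[N:6]=[N:9]2>>CC(C)O[C@@H]1C[CH:5]=[N:4][N:3]=[C:1]1C.[N:9]#[N:6]`. C1-N6 and N9-C5 break, and the N6-N9 unit leaves as dinitrogen. C1-N3 rises to a double bond, C5-N4 does the same, N6-N9 rises to a triple bond, and N4-N3 drops to a single bond.

Where is the change? It stands on the carbon next to C1, which has an isopropoxy group in one member and a hydrogen in the other. That carbon keeps all its bonds through the step.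

What might the group do? The forecaster pictured it pressing against the methyl on C1 and against the nitrogens. The forecaster reasoned that this pressure would ease as C1 flattened and the cage opened. It argued, mistakenly, that the oxygen could also donate weakly into the partly broken C1-N6 bond; in fact a saturated carbon separates the oxygen from C1, and its electronic effect there is mainly inductive withdrawal. The forecaster expected the isopropoxy member to have the lower barrier. The forecaster reasoned that a group one atom removed from the breaking bonds would open only a narrow gap.

Barriers are counted from the reactant at its lowest located minimum; unless something else is named they are given in electronic energy, in the gas phase, at ωB97M-V/def2-TZVP//B3LYP-D3(BJ)/def2-SVP. On the order of the two members, the blind forecast that the isopropoxy member would have the lower barrier holds: the barrier in electronic energy above the reactant at its lowest located minimum at ωB97M-V/def2-TZVP//B3LYP-D3(BJ)/def2-SVP in the gas phase for the hydrogen member, 12.9 kcal/mol, is higher than that for the isopropoxy member, 11.8 kcal/mol. As for the size of the gap, the blind forecast of 1.2 kcal/mol for the gap by which the isopropoxy member would lie below the other, both barriers taken in electronic energy above the reactant at its lowest located minimum at ωB97M-V/def2-TZVP//B3LYP-D3(BJ)/def2-SVP in the gas phase, came out 0.1 kcal/mol too large, which counts as a hit.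

So what does the isopropoxy group do to the barrier? In the calculation, the barrier in electronic energy above the reactant at its lowest located minimum at ωB97M-V/def2-TZVP//B3LYP-D3(BJ)/def2-SVP in the gas phase of the isopropoxy member lies 1.1 kcal/mol below that of the hydrogen member.

Now look at each transition state, and begin with the two breaking bonds. The charges are IAO charges and the bond orders are of Wiberg's kind, in the IAO basis, at B3LYP-D3(BJ)/def2-SVP. C1-N6 and N9-C5 are about equally far along at the transition state of the hydrogen member, and C1-N6 and N9-C5 are about equally far along at the transition state of the isopropoxy member.

How do the two members compare, bond by bond and atom by atom? Set side by side, the two members are about the same in the share of its change in bond order that C1-N6 has made, the share of its change in bond order that N9-C5 has made, the charge on C1, the charge on N6, the charge on N9 and the charge on C5, all at the transition state.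

Where on the path does the saddle point sit? The transition state is central in both members.

And where does the step end? The reaction energy in electronic energy between the separate, relaxed molecules of the two sides at ωB97M-V/def2-TZVP//B3LYP-D3(BJ)/def2-SVP in the gas phase for the hydrogen member, -35.4 kcal/mol, and that for the isopropoxy member, -35.6 kcal/mol, are about the same.

Finally, you can look at the barriers at the level of the geometries: the barrier in electronic energy above the reactant at its lowest located minimum at B3LYP-D3(BJ)/def2-SVP in the gas phase for the hydrogen member, 9.8 kcal/mol, and that for the isopropoxy member, 8.9 kcal/mol, are about the same.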